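Take the two partners in turn, and read them with me. In `N#CC[N:3]=[N+:2]=[N-:6]` the azide chain runs N3, N2, N6. N3 is the nitrogen with a substituent: next to it sits a methylene carbon carrying a cyano group. N6 is the open end of the chain, with nothing on it. The other partner, `[CH2:1]=[C:4]1CCCC1`, is built on a five-membered carbon ring with one exocyclic double bond. Its two alkene carbons differ. C4 is a ring atom, with two ring carbons beside it, while C1 is a methylene end with two hydrogens and no carbon substituent. So you have one substituted end and one open end on each partner.

Now the step as drawn: `N#CC[N:3]=[N+:2]=[N-:6].C1CC[C:4](=[CH2:1])C1>>N#CC[N:3]1[N:2]=[N:6][CH2:1][C:4]12CCCC2`

The step drawn here, read from left to right, is a 1,3-dipolar cycloaddition of an azide to an alkene.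

Read the two sides against each other, atom by atom. On the right N3 is bonded to C4 and N6 to C1, so two bonds form, N3-C4 and N6-C1, and a ring closes through N3, N2, N6, C1 and C4. C4-C1 drops to a single bond, and so does N3-N2. C4 now belongs to two rings at once, the old carbon ring and the new one, and the methylene carbon with its cyano group stays on N3. The drawing leaves open how high the climb is and where its top lies.

Two remarks on the numbers. Unless something else is named, an energy here is an electronic energy at B3LYP-D3(BJ)/def2-SVP in the gas phase and a barrier is counted from the complex of the two partners. In addition, by bond order is meant the Wiberg bond order in the IAO basis, by charge the IAO charge.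

Begin the walk with your eye on the two pairs of atoms that have to meet, N3 with C4 and N6 with C1. In the calculation, once 24% of the stretch of the path in which the bonds change lies behind, the electronic energy at B3LYP-D3(BJ)/def2-SVP in the gas phase has come to 15.7 kcal/mol above the complex of the two partners; N3-C4 measures 2.44 Å (bond order 0.13), N6-C1 measures 2.24 Å (0.22).

Where does the transition state lie? 40% of the stretch of the path in which the bonds change lies before the transition state.

How high does it stand? The calculation finds for this step a barrier that comes to 18.0 kcal/mol above the complex of the two partners, in electronic energy at B3LYP-D3(BJ)/def2-SVP in the gas phase. Beside it stands a barrier that comes to 23.1 kcal/mol above the complex of the two partners, in electronic energy at ωB97M-V/def2-TZVP//B3LYP-D3(BJ)/def2-SVP in the gas phase.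

How far have the two forming bonds come at that point? At the transition state the two forming bonds stand, on average, at 35% of their change in bond order; under 40% counts as early and over 60% as late, so it is early; the per cent of the stretch measures something else, the place on the way. Along the path the bonds change in one stage.

Past the top of the climb, keep your eye on N3-C4 and N6-C1 again. Here, once 50% of the stretch of the path in which the bonds change lies behind, the electronic energy at B3LYP-D3(BJ)/def2-SVP in the gas phase has come to 17.0 kcal/mol above the complex of the two partners; N3-C4 measures 2.21 Å (bond order 0.36), N6-C1 measures 1.91 Å (0.57).

Note that the point at 50% of that stretch is not the path's end: its energy stands 40.6 kcal/mol above the minimum at the product end of the path. The step comes with a reaction energy of -23.6 kcal/mol between the minima at the two ends of the path, in electronic energy at B3LYP-D3(BJ)/def2-SVP in the gas phase.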